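We begin with what the forecaster could see: the drawn structures and the bonds that change. It could see no number from the calculation. So let us write the step on the board as it saw it: `O=C([C@@H]([C@H](c1ccccc1)NC(=O)c1ccccc1)OC(C)=O)[O-:8].[Br:2][CH2:4]c1ccc(F)cc1>>C(O[C@@H](C(=O)[O:8][CH2:4]c1ccc(cc1)F)[C@@H](NC(c1ccccc1)=O)c1ccccc1)(=O)C.[Br-:2]`

We read the drawing slowly. The substrate bears its formal negative charge on the carboxylate, with an acetate group on the neighbouring carbon. One carbon further on sit an amide nitrogen and a phenyl ring. The fluorobenzyl bromide carries Br2 on C4, a methylene carbon attached to the ring, para to the fluorine. O8-C4 forms and C4-Br2 breaks. In the product O8 belongs to a neutral ester and Br2 is a bromide ion.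

The drawing shows an SN2 attack on an alkyl halide by a carboxylate.

Now we follow the forecaster's thinking. The forecaster pictured O8 attacking C4 from the back side as the bromide left. The forecaster thought the ring on C4 would lower the barrier because it would overlap with the orbital developing there. It reasoned that the substrate would work against this. It assumed that the amide nitrogen-hydrogen group would hold the carboxylate in an internal contact and make O8 a poorer nucleophile. It also expected the two partners to attract each other strongly before reaction. Reaching the transition state should give up part of that attraction, and O8 would have to reorient toward a collinear approach. The forecaster weighed these effects and guessed a barrier height. For the geometry, the forecaster expected C4-Br2 to be stretched beyond its normal length. It also expected O8-C4 to be long compared with the finished ester bond.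

Now we turn to the calculation. The origin of both energies and geometries is a neural network potential named OrbMol v2. Gas-phase electronic energy is meant, counted from the partners' complex, unless said otherwise.

How high is the climb? For this step the calculation gives a 15.3 kcal/mol barrier. The blind forecast of 13.0 kcal/mol for the barrier lay 2.3 kcal/mol too low. The path began from one initial conformer.

The two changing bonds at the transition state come next. The charges and the Wiberg bond orders were computed with GFN2-xTB. The optimised structure has O8-C4 with a bond order of 0.29 at the transition state and C4-Br2 with a bond order of 0.48.

Lengths go on the board now. For the forming bond we write an O8-C4 distance of 1.45 Å at the end of the path beside O8-C4 of length 2.03 Å at the saddle. The guess of 2.02 Å for O8-C4 was 0.01 Å too short.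

The breaking bond gets its own line: a C4-Br2 distance of 1.99 Å at the reactant end and a C4-Br2 distance of 2.50 Å at the saddle. The guess of 2.38 Å for C4-Br2 ended up 0.12 Å too short. The potential was fitted to ωB97M-V with def2-TZVPD.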